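Reading the groups straight off the drawing of `COC(=O)[C:2]1=[C:6](C(F)F)[C@@H:7]2[CH:10]=[CH:4][C@H:5]1[CH2:9][CH2:8]2>>COC(=O)[c:2]1[c:6](C(F)F)[cH:7][cH:10][cH:4][cH:5]1.[CH2:9]=[CH2:8]`, the methyl ester group sits on C2 and the difluoromethyl group sits on C6, and these two carbons share the drawn double bond C6-C2. The step drawn here, read from left to right, is a retro-Diels-Alder loss of an alkene from a bicyclooctadiene to an arene. The reactant has two bridgeheads, C5 and C7, each bearing one hydrogen. Three two-carbon bridges join them: C2 and C6, carrying the two groups; C4 and C10, a double bond with one hydrogen on each carbon; and C8 and C9, two unsubstituted methylene carbons. C5 is bonded to C2, C4 and C9, and C7 is bonded to C6, C10 and C8. So the ester-bearing C2 stands next to bridgehead C5, and the difluoromethyl-bearing C6 stands next to bridgehead C7. Neither group has a bond of its own among those that change. Two bonds break: C7-C8 and C5-C9, one at each bridgehead. C9-C8 rises to a double bond. Around the other six carbons, C7-C6, C7-C10, C2-C5 and C5-C4 gain double-bond character, and C6-C2 and C4-C10 give up double-bond character. New in `COC(=O)[c:2]1[cH:5][cH:4][cH:10][cH:7][c:6]1C(F)F` is the six-membered arene ring, running C2, C6, C7, C10, C4, C5: the ester group and the difluoromethyl group stand on neighbouring ring carbons, and the other four ring carbons bear one hydrogen each. C8 and C9 leave as `C=C`, with two hydrogens on each carbon. On geometries from B3LYP-D3(BJ)/def2-SVP throughout: electronic energies in the gas phase, with barriers from the reactant at its lowest located minimum. This step's barrier reads 29.7 kcal/mol at B3LYP-D3(BJ)/def2-SVP and 27.7 kcal/mol at B3LYP-D3(BJ)/def2-TZVP, a move by -2.0 kcal/mol. Among the 111 steps of its class computed alike the median move is -2.5 kcal/mol; between -2.8 kcal/mol and -2.1 kcal/mol lie eight of ten: this step lies over the upper end of that span. The barrier at B3LYP-D3(BJ)/def2-SVP with the class's median added came within 0.4 kcal/mol of the barrier at B3LYP-D3(BJ)/def2-TZVP in eight of ten or more of these steps: allow for as much on a next step of the class. For this step the sum did not come within the allowance: 27.2 kcal/mol, 0.5 kcal/mol from its barrier at B3LYP-D3(BJ)/def2-TZVP; taken as it is, the barrier at B3LYP-D3(BJ)/def2-SVP misses that at B3LYP-D3(BJ)/def2-TZVP by 2.0 kcal/mol; this step is one of the 111 steps counted. B3LYP-D3(BJ)/def2-TZVP puts this step's barrier too low: on the same geometries ωB97M-V/def2-TZVP gives 36.4 kcal/mol.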